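How do these two molecules join, and how high is the barrier on the way?

Start with the drawing: `CC[CH:7]=[N+:2]=[N-:9].C1CC1[C:5]#[CH:4]>>CC[C@@H:7]1[N:2]=[N:9][CH:4]=[C:5]1C1CC1`. On the left, C7 carries an ethyl group and one hydrogen, and it is bonded to N2, the nitrogen with the formal positive charge. N9, at the end of that chain, has the formal negative charge. In the other molecule, C5 carries the cyclopropyl group and C4 carries one hydrogen, and a triple bond joins these two carbons.

As drawn, from left to right, this step is a 1,3-dipolar cycloaddition of a diazo compound to an alkyne.

On the right, two new bonds appear: C7-C5 and N9-C4. They close a ring that holds C7, N2, N9, C4 and C5. C7-N2 is double on the left and single on the right. C5-C4 is triple on the left and double on the right. The ethyl group is still on C7 and the cyclopropyl group is still on C5, and C7 now has four different neighbours: hydrogen, the ethyl group, N2 and C5. The formal charges of the left side are gone on the right.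

From here on, unless the sentence names something else, read every energy as electronic energy at B3LYP-D3(BJ)/def2-SVP in the gas phase and every barrier as measured from the complex of the two partners. Likewise, charges are IAO charges and bond orders are Wiberg bond orders in the IAO basis.

Now look at the two pairs of atoms that the new bonds join, C7 with C5 and N9 with C4. 26% of the way along the stretch of the path in which the bonds change, the electronic energy at B3LYP-D3(BJ)/def2-SVP in the gas phase lies 15.8 kcal/mol above the complex of the two partners; C7-C5 measures 2.32 Å (bond order 0.22), N9-C4 measures 2.38 Å (0.20).

How high is the barrier? The calculation finds a barrier of 16.3 kcal/mol in electronic energy above the complex of the two partners at B3LYP-D3(BJ)/def2-SVP in the gas phase. Beside it stands a barrier of 18.3 kcal/mol in electronic energy above the complex of the two partners at ωB97M-V/def2-TZVP//B3LYP-D3(BJ)/def2-SVP in the gas phase.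

Where does the transition state lie on the path? 31% of the stretch of the path in which the bonds change lies before the transition state.

And judged by the bonds, is the transition state early or late? Early or late is judged here by the bond orders: on average the two forming bonds have come 26% of their way at the transition state (early under 40%, late over 60%), which makes it early; the place on the way, in per cent of the stretch, is a second measure.

The path has a single stage.

Turn once more to C7-C5 and N9-C4, on the product side of the transition state. 75% of the way along the stretch of the path in which the bonds change, the electronic energy at B3LYP-D3(BJ)/def2-SVP in the gas phase lies 16.4 kcal/mol below the complex of the two partners; C7-C5 measures 1.72 Å (bond order 0.87), N9-C4 measures 1.87 Å (0.79).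

At 75% of that stretch the path is not yet at its end: the energy there lies 35.7 kcal/mol above the minimum at the product end of the path. The whole step comes with a -52.1 kcal/mol reaction energy in electronic energy between the minima at the two ends of the path at B3LYP-D3(BJ)/def2-SVP in the gas phase.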